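Read off the drawn structures, the diene `[CH2:5]=[CH:3][C:2](=[CH2:7])C` carries a methyl group on C2, an inner carbon of its four-carbon chain, while its two methylene ends, C5 and C7, bear only hydrogen. The partner `[CH2:8]=[C:1](Br)C=O` has both a bromine atom and a formyl group on C1; the other end of its double bond, C8, is an unsubstituted methylene. In the product `C[C:2]1=[CH:3][CH2:5][C@@:1](Br)(C=O)[CH2:8][CH2:7]1` a six-membered carbocycle has closed, and C1 has become a quaternary stereocentre that holds the bromine and the formyl group.

The labelled equation, `C[C:2]([CH:3]=[CH2:5])=[CH2:7].O=C[C:1](Br)=[CH2:8]>>C[C:2]1=[CH:3][CH2:5][C@@:1](Br)(C=O)[CH2:8][CH2:7]1`, fixes the bookkeeping. C5-C1 forms and C7-C8 forms. C3-C2 rises to a double bond, whereas C5-C3, C2-C7 and C1-C8 each drop to a single bond. At the saddle point the reacting atoms form a ring of six atoms, the diene is s-cis and the approach is exo. The saddle point and the minima on both sides were optimised at B3LYP-D3(BJ)/def2-SVP in the gas phase; every other level enters as a single point on those geometries.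

What remains open is quantitative. How high is the barrier at the level of the geometries, and what does each of the other levels give for the same saddle point? What belongs to the dispersion term alone? For all the energies one convention applies: barriers are counted from the separated molecules; unless something else is named they are given in electronic energy, in the gas phase, at B3LYP-D3(BJ)/def2-SVP.

As for the barriers, the barrier in electronic energy above the separated molecules in the gas phase, always with the saddle point and the minima on both sides as optimised at B3LYP-D3(BJ)/def2-SVP, comes to 8.3 kcal/mol at B3LYP-D3(BJ)/def2-SVP, 18.0 kcal/mol at B3LYP/def2-SVP, 12.0 kcal/mol at B3LYP-D3(BJ)/def2-TZVP, 15.4 kcal/mol at M06-2X/def2-TZVP and 12.5 kcal/mol at ωB97X-D/def2-SVP.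

The reaction energies are a separate matter. At the geometry's own level the cycloaddition has a reaction energy of -49.7 kcal/mol in electronic energy between the separate, relaxed molecules of the two sides at B3LYP-D3(BJ)/def2-SVP in the gas phase. With the dispersion term left out, the calculation finds a reaction energy of -41.1 kcal/mol in electronic energy between the separate, relaxed molecules of the two sides at B3LYP/def2-SVP//B3LYP-D3(BJ)/def2-SVP in the gas phase. The next level in the series yields a reaction energy of -41.9 kcal/mol in electronic energy between the separate, relaxed molecules of the two sides at B3LYP-D3(BJ)/def2-TZVP//B3LYP-D3(BJ)/def2-SVP in the gas phase. Then comes a reaction energy of -47.9 kcal/mol in electronic energy between the separate, relaxed molecules of the two sides at M06-2X/def2-TZVP//B3LYP-D3(BJ)/def2-SVP in the gas phase, and the series closes with a reaction energy of -56.3 kcal/mol in electronic energy between the separate, relaxed molecules of the two sides at ωB97X-D/def2-SVP//B3LYP-D3(BJ)/def2-SVP in the gas phase.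

The shifts against the geometry's own level are taken in the same order. On the dispersion term, at B3LYP-D3(BJ)/def2-SVP, in electronic energy, the D3(BJ) dispersion term lowers the barrier, counted from the separated molecules, by 9.7 kcal/mol. For the second basis set, in electronic energy in the gas phase, the change from B3LYP-D3(BJ)/def2-SVP to B3LYP-D3(BJ)/def2-TZVP//B3LYP-D3(BJ)/def2-SVP raises the barrier, counted from the separated molecules, by 3.7 kcal/mol. In electronic energy in the gas phase, the change from B3LYP-D3(BJ)/def2-SVP to M06-2X/def2-TZVP//B3LYP-D3(BJ)/def2-SVP raises the barrier, counted from the separated molecules, by 7.1 kcal/mol. Finally, in electronic energy in the gas phase, the change from B3LYP-D3(BJ)/def2-SVP to ωB97X-D/def2-SVP//B3LYP-D3(BJ)/def2-SVP raises the barrier, counted from the separated molecules, by 4.2 kcal/mol.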